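`CN[C:2](=[O:1])[N:4](C)[CH3:7]`

Exam question: how far apart do the barriers of this step lie in two kinds of calculation, and what allowance does the step give for a next step of its kind? The carbonyl carbon C2 bears the doubly bonded oxygen O1, a nitrogen with one methyl group and one hydrogen, and a second nitrogen N4 with two methyl groups, one of them the methyl carbon C7: `CN[C:2](=[O:1])[N:4](C)[CH3:7]>>CN/[C:2]([O:1][CH3:7])=[N:4]\C`. The steps classed with this one are steps that start from one molecule, taken from two public data sets and computed anew; they share one pattern of bonds with it: a carbon-oxygen bond forms, a carbon-nitrogen bond breaks, a carbon-nitrogen single bond becomes a double bond and a carbon-oxygen double bond becomes a single bond. The sorting looks at the changing bonds and at which of them share an atom, at nothing beyond in the molecule; the members hold up to 10 non-hydrogen atoms. The reactant is trimethylurea, a single molecule with one carbonyl group between two nitrogens. Its oxygen O1 is bonded to C2 alone. The methyl carbon C7 is bonded to N4 and to three hydrogens, and a chain of three bonds runs from O1 through C2 and N4 to C7. In this step C7 passes from nitrogen to oxygen: O1-C7 forms and N4-C7 breaks. C2-N4 rises to a double bond, and C2-O1 drops to a single bond. At the saddle point O1, C2, N4 and C7 form a ring of four atoms. The product is an isourea: C2 now bears a methoxy group through O1 and a double bond to N4, and N4 bears one methyl group. Gas phase, electronic energies, barriers from the minimum at the reactant end of the path; the geometries come from B3LYP-D3(BJ)/def2-SVP. This step's barrier is 80.2 kcal/mol at M06-2X/def2-TZVP and 76.7 kcal/mol at ωB97M-V/def2-TZVP: it moves by -3.5 kcal/mol. Its class, 122 steps computed alike, has a median of -2.3 kcal/mol for that change, with eight of ten from -3.6 kcal/mol to -1.6 kcal/mol: this step lies inside that span. The barrier at ωB97M-V/def2-TZVP of a next step computed alike is estimated by its barrier at M06-2X/def2-TZVP with the class's median added, give or take 1.3 kcal/mol: in the class itself that held for eight of ten or more of the steps. If nothing is added, this step's barrier at M06-2X/def2-TZVP is 3.5 kcal/mol off the one at ωB97M-V/def2-TZVP; the class's median added gives a sum of 77.9 kcal/mol, 1.2 kcal/mol away: within the allowance. This step belongs to the 122 steps counted.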